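Take the reaction as drawn, and look at what sits on and next to the reacting atoms: `C[C:3]1=[CH:7][CH:8]=[CH:1]C1.C[N:9]=[O:5]>>C[C@:3]12C[C@H:1]([CH:8]=[CH:7]1)[N:9](C)[O:5]2`. The step drawn here, read from left to right, is a hetero-Diels-Alder reaction of a diene with a heterodienophile.

What do you see on the left? The five-membered ring of `C[C:3]1=[CH:7][CH:8]=[CH:1]C1` carries a methyl group on C3 and one hydrogen on C1, and a methylene carbon links these two atoms. Its partner, `C[N:9]=[O:5]`, is nitrosomethane, with a methyl group on N9 and no substituent on O5. What is new on the right? In the bicyclic product `C[N:9]1[O:5][C@:3]2(C)[CH:7]=[CH:8][C@H:1]1C2`, C1-N9 forms and C3-O5 forms. Which bonds are gone? None breaks as drawn. C7-C3 and C1-C8 each drop to a single bond, C8-C7 rises to a double bond, and N9-O5 drops to a single bond. What surrounds the reacting atoms now? C3 bears the methyl group, the methylene carbon, C7 and O5; C1 bears one hydrogen, the methylene carbon, C8 and N9; N9 bears its methyl group, C1 and O5.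

The comparison is of electronic energies in the gas phase; by reaction energy is meant the difference between the separate, relaxed molecules of the two sides; one set of geometries, optimised at B3LYP-D3(BJ)/def2-SVP, serves both levels. At B3LYP/def2-SVP this step's reaction energy is -11.5 kcal/mol; at B3LYP-D3(BJ)/def2-SVP it is -17.5 kcal/mol; the shift is -6.0 kcal/mol. Among the 648 steps counted for this class, the median shift is -6.7 kcal/mol and eight of ten fall between -8.3 kcal/mol and -5.1 kcal/mol; this step is among those counted and lies inside that span. Given a further step of the class, the reaction energy at B3LYP-D3(BJ)/def2-SVP is estimated as the one at B3LYP/def2-SVP less 6.7 kcal/mol; the margin is 1.6 kcal/mol, that span's farthest reach from its median; the margin is on the shift between the two levels alone, not on how accurate either level is. Worked on this step, -11.5 kcal/mol less 6.7 kcal/mol makes -18.2 kcal/mol; the calculation at B3LYP-D3(BJ)/def2-SVP has -17.5 kcal/mol; the difference, 0.7 kcal/mol, is inside the margin.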